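`COC(OC)[C@H:3]1[O:1][C:5](=O)[C:2]1(C)C`

Notes on this one. Two methyl groups sit on C2, and C3 carries a hydrogen and a dimethoxymethyl group, whose acetal carbon lies one atom out from the ring: `COC(OC)[C@H:3]1[O:1][C:5](=O)[C:2]1(C)C>>COC(OC)[CH:3]=[C:2](C)C.O=[C:5]=[O:1]`.

The step drawn here, read from left to right, is a loss of carbon dioxide from a beta-lactone ([2+2] cycloreversion to an alkene).

The reactant is a four-membered ring. Going round it, C3 is bonded to O1, O1 to C5, C5 to C2, and C2 back to C3. C5 is the carbonyl carbon of the lactone: it holds an oxygen outside the ring by a double bond and the ring oxygen O1 by a single bond. C2 is quaternary, with its two methyl groups, C3 and C5, and it bears no hydrogen. C3 is the one stereocentre as drawn, bonded to O1, C2, its hydrogen and the acetal carbon. That acetal carbon holds a hydrogen and two methoxy groups, and none of its bonds change in this step.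

Two bonds break, C2-C5 and C3-O1, and they lie opposite each other in the ring. No bond forms between separate atoms here. Each of the other two ring bonds stays in place: C2-C3 rises to a double bond, and O1-C5 rises to a double bond. The ring is gone on the right, and two molecules stand there. One is the alkene `COC(OC)[CH:3]=[C:2](C)C`, in which C2 bears the two methyl groups and C3 bears its hydrogen and the intact acetal carbon, with no stereocentre left. The other is carbon dioxide, `O=[C:5]=[O:1]`, in which C5 holds O1 and the former carbonyl oxygen by double bonds.

Both barriers are electronic energies in the gas phase, counted from the reactant at its lowest located minimum, on geometries from B3LYP-D3(BJ)/def2-SVP. At B3LYP/def2-SVP this step's barrier is 41.9 kcal/mol, at B3LYP-D3(BJ)/def2-SVP 40.3 kcal/mol: a move by -1.6 kcal/mol. Of its class 166 steps are computed alike: for them that move has a median of -0.8 kcal/mol, and eight of ten lie between -1.3 kcal/mol and -0.5 kcal/mol: this step lies under the lower end of that span. In eight of ten or more of these steps the class's median, added to the barrier at B3LYP/def2-SVP, gave the barrier at B3LYP-D3(BJ)/def2-SVP to within 0.5 kcal/mol: on a next step of the class computed alike allow for that much. For this step the sum did not come within the allowance: 41.1 kcal/mol, 0.8 kcal/mol from its barrier at B3LYP-D3(BJ)/def2-SVP.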